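The bonds that have to be made in `Cl[C:1]#[N+:5][O-:3].C[C:9](C)=[N:4]CC#N>>C[C:9]1(C)[O:3][N:5]=[C:1](Cl)[N:4]1CC#N` are C1-N4 and O3-C9. As drawn, from left to right, this step is a 1,3-dipolar cycloaddition of a nitrile oxide to an imine. None of the drawn bonds breaks outright. The nitrile oxide is a chain of three atoms, C1, N5 and O3, with a chlorine on C1. C1 is triply bonded to N5; N5 carries the positive formal charge and O3 the negative one. The imine offers C9 and N4, joined by a double bond. C9 bears two methyl groups, and N4 bears a methylene group whose carbon carries a cyano group. In the product `C[C:9]1(C)[O:3][N:5]=[C:1](Cl)[N:4]1CC#N`, a ring of five atoms runs C9, O3, N5, C1, N4. C1-N5 is a double bond there, and N4-C9 drops to a single bond. The new bond at C1 places N4 beside the chlorine on that carbon, and the new bond at C9 places O3 beside the two methyl groups. Both formal charges are gone from the drawing of the product, where N4 has three carbon neighbours: C1, C9 and the methylene carbon. Barriers are told in electronic energy, at B3LYP-D3(BJ)/def2-SVP; every structure stays as optimised in the gas phase; a solvent model changes the energy alone; barriers are heights above the separated molecules. For this step the calculation gives a barrier of 2.2 kcal/mol in the gas phase and of 3.6 kcal/mol in a conductor-like polarizable continuum model of acetonitrile, a shift of +1.4 kcal/mol with the change of medium. Looking at all 73 counted steps of this class, the median of the shifts is +2.2 kcal/mol, and +0.6 kcal/mol to +3.2 kcal/mol is the span of eight in ten; this step belongs to those counted and lies within that span. Should a further step of the class come up, the barrier in the conductor-like model of acetonitrile is estimated as the one in the gas phase plus 2.2 kcal/mol, in most cases within 1.6 kcal/mol, the span's greatest distance from the median; the margin takes up the spread of the shift: how near a continuum model comes to a real solvent is another matter; the margin of this class is larger than half of its median shift (1.6 kcal/mol against 2.2 kcal/mol): in eight of ten counted steps the barrier shifts the same way, by +0.6 kcal/mol at one end and +3.2 kcal/mol at the other. Carried out on this step, the rule gives 2.2 kcal/mol plus 2.2 kcal/mol, that is 4.4 kcal/mol; the barrier computed in the conductor-like model of acetonitrile is 3.6 kcal/mol; the two lie 0.8 kcal/mol apart, inside the margin; the barrier in the gas phase, left as it is, lies 1.4 kcal/mol from the value computed in the conductor-like model of acetonitrile.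

How often such an estimate holds was counted on some computed cases of the class; for further cases it may hold less often.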